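The oxazol-2-yl member is `O=c1o[cH:7][cH:4][cH:8][c:1]1C(F)(F)F.c1coc([C:9]#[CH:3])n1>>O=C1O[C@@H:7]2[CH:4]=[CH:8][C@@:1]1(C(F)(F)F)[C:9](c1ncco1)=[CH:3]2`, and the trifluoromethyl member is `O=c1o[cH:7][cH:4][cH:8][c:1]1C(F)(F)F.FC(F)(F)[C:9]#[CH:3]>>O=C1O[C@@H:7]2[CH:4]=[CH:8][C@@:1]1(C(F)(F)F)[C:9](C(F)(F)F)=[CH:3]2`. The two reactions shown share their class: either one, taken from left to right as drawn, is a Diels-Alder reaction of a 2-pyrone with an alkyne.

The same pyrone, `O=c1o[cH:7][cH:4][cH:8][c:1]1C(F)(F)F`, stands on the left-hand side of both reactions. It is a six-membered ring of five carbons and one oxygen, with a carbonyl carbon beside the ring oxygen. In this ring, C1 carries a trifluoromethyl group and lies next to the carbonyl carbon, C7 is bonded to the ring oxygen, and double bonds are drawn at C1-C8 and C4-C7. Its partner on the left-hand side is a terminal alkyne, with hydrogen on C3 and the varied group on C9. The right-hand side of each reaction is one bicyclic molecule.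

Two bonds form, C1-C9 and C7-C3, and no bond between two atoms is broken as drawn. C8-C4 rises to a double bond, C1-C8 and C4-C7 each drop to a single bond, and C9-C3 drops to a double bond. The product's six-membered carbon ring carries the ester unit as a bridge.

The one group that is changed sits on C9: in the oxazol-2-yl member it is an oxazole ring, joined through the carbon between its oxygen and nitrogen, and in the trifluoromethyl member it is a trifluoromethyl group. On both sides of each reaction, that group stands directly on an atom whose bonds change: an alkyne carbon on the left-hand side, and on the right-hand side an alkene carbon bonded to C1.

Neither kind of energy has structures of its own: structures and harmonic frequencies are those of B3LYP-D3(BJ)/def2-SVP; for both members the reaction energy is taken between the separate, relaxed molecules of the two sides, right-hand side less left-hand side; reaction energies are ranked with their signs, the more negative being the lower, and not ranked at 1.0 kcal/mol or less apart; the level B3LYP-D3(BJ)/def2-SVP and the gas phase are common to the four reaction energies; the conditions behind a free energy are an ideal gas at 1 atm for each molecule, and 298.15 K; two molecules end as one in both reactions: translation and rotation are given up for vibration, a loss of entropy that the free energy counts and the electronic energy does not. In electronic energy the reaction energy of the oxazol-2-yl member is -37.4 kcal/mol and that of the trifluoromethyl member -39.7 kcal/mol; the two differ by 2.3 kcal/mol, with the trifluoromethyl member the lower. The oxazol-2-yl member has a reaction energy of -19.1 kcal/mol in free energy, the trifluoromethyl member one of -21.7 kcal/mol; the difference comes to 2.6 kcal/mol, and the lower value belongs to the trifluoromethyl member. Run the trifluoromethyl member's reaction forwards and the oxazol-2-yl member's backwards, on paper: the energy of that exchange is the trifluoromethyl member's reaction energy less the oxazol-2-yl member's. As the kind of energy changes, the oxazol-2-yl member's reaction energy shifts by +18.3 kcal/mol, the trifluoromethyl member's by +18.0 kcal/mol; the difference between the two changes by 0.3 kcal/mol, from -2.3 kcal/mol to -2.6 kcal/mol. For 533 pairs from 315 reactions of the class, by size, reaction energies shift by 17.9 kcal/mol in the median and differences change by 0.6 kcal/mol; eight in ten differences change by no more than 1.9 kcal/mol; a lower member can be named in electronic energy in 414 pairs: in free energy the same member is lower in 359, the other in 2, and the call is too close in 53; this pair is part of that count. For a pair of the class that was not counted, take the difference as it stands in electronic energy and use that value in free energy: eight pairs out of ten stay within 1.9 kcal/mol; in 359 of the 414 ranked pairs the lower member stays the same; single reaction energies are shifted at least twice as much, 17.9 kcal/mol against 0.6 kcal/mol in the median; the counts compare one setting with the other and give no verdict on the harmonic treatment. In this pair the difference changes by 0.3 kcal/mol, within the rule's 1.9 kcal/mol; the ranking is the same both times: the trifluoromethyl member lies lower in electronic energy and in free energy.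

How often such an estimate holds was counted on some computed cases of the class; for further cases it may hold less often.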